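I start with what is drawn. The reactant is `Cc1cc[nH]n1`, with labels `C[c:3]1[n:8][nH][cH:1][cH:7]1`. It is a five-membered ring holding two adjacent nitrogens. C3 carries the methyl group. C3 is bonded to N8 on one side and to C7 on the other. N8 has no hydrogen; its neighbour nitrogen does. That nitrogen is bonded to C1, and C1 is bonded to C7. C1 and C7 each carry one hydrogen.

Now the product, `C[C:3]1=[CH:7][CH:1]2N[N:8]12`. C1 and N8 are not bonded in the reactant. In the product they are. C1-N8 forms. This gives a ring of three atoms made of C1, N8 and the nitrogen that bears the hydrogen. It shares the new bond with a ring of four atoms made of C1, C7, C3 and N8. The double bond in the product is drawn between C3 and C7. The methyl group stays where it was.

What would one expect from this alone? The forecaster reasoned that closing a bond across the flat ring should destroy the delocalised pi system of the reactant. It thought the product, with its two small fused rings, should lie very high above the reactant. The forecaster reasoned that the barrier would have to exceed that cost, so it expected a very large barrier. The forecaster argued that a product so high in energy should place the transition state late on the path. It expected the ring motion and the bond formation to go as a single motion, so that the path would run in one stage. The forecaster thought the methyl group would play almost no role.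

Now I walk the path. Two conventions come before any number. For the energies, the level is B3LYP-D3(BJ)/def2-SVP in the gas phase and the energies are given in electronic energy, unless something else is named; a barrier is counted from the minimum at the reactant end of the path. For the bonds, by bond order is meant the Wiberg bond order in the IAO basis.

I watch the one bond that forms, and I ask where the top of the path stands. The calculation gives this location: the transition state comes at 20% of the stretch of the path in which the bonds change. At that place I look at the contact across the ring: 20% into the stretch of the path in which the bonds change, the electronic energy at B3LYP-D3(BJ)/def2-SVP in the gas phase stands at 112.4 kcal/mol above the minimum at the reactant end of the path; C1-N8 is 1.90 Å long (bond order 0.48).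

How high is that? The calculation gives a 112.4 kcal/mol barrier in electronic energy above the minimum at the reactant end of the path at B3LYP-D3(BJ)/def2-SVP in the gas phase. On the same geometry the second method gives a 107.3 kcal/mol barrier in electronic energy above the minimum at the reactant end of the path at ωB97M-V/def2-TZVP//B3LYP-D3(BJ)/def2-SVP in the gas phase. On the height: the blind forecast of 80.0 kcal/mol for the barrier in electronic energy above the minimum at the reactant end of the path at B3LYP-D3(BJ)/def2-SVP in the gas phase came out 32.4 kcal/mol too low.

Where on the way is the new bond at its midpoint? By the calculation, C1-N8 is half changed at 26% of the stretch of the path in which the bonds change. On the position of the top: the blind forecast that the transition state would be late does not hold: judged by how far the bond changes have come, the transition state is central.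

Next I go to the product end of the stretch. I look again at the bond across the ring and at the energy that remains. There the calculation finds that 100% into the stretch of the path in which the bonds change, the electronic energy at B3LYP-D3(BJ)/def2-SVP in the gas phase stands at 91.6 kcal/mol above the minimum at the reactant end of the path; C1-N8 is 1.53 Å long (bond order 0.92).

One question is left. Do the bond changes come in a single sweep or in separate parts? On the course of the path: the blind forecast that the path would run in one stage holds: along the path the bonds change in one stage.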